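Let us begin with what the forecaster could see, and what stayed hidden from it. It had the two drawn molecules, the list of bonds that change, and the shape of the path that was asked for: exo, with the aldehyde group s-cis to the reacting double bond beside it, and with the reacting atoms in a ring of six atoms. It had no number from the calculation. We write the whole step on the board as `Cl[C:2]1=[CH:1][CH:8]=[CH:4]C1.O=C/[CH:3]=[CH:9]/Cl>>O=C[C@H:3]1[C@@:2]2(Cl)C[C@H:4]([CH:8]=[CH:1]2)[C@@H:9]1Cl`. To fix the names, partner A is `Cl[C:2]1=[CH:1][CH:8]=[CH:4]C1`, which bears C1, C2, C4 and C8, and partner B is `O=C/[CH:3]=[CH:9]/Cl`, which bears C3 and C9. Reading the drawing, C2 carries a chlorine and C4 carries a hydrogen, and these are the two ends of the diene inside a five-membered ring. On the other molecule C3 carries the aldehyde group and C9 carries a chlorine. Two new bonds are drawn in the product, C2-C3 and C4-C9, and a bicyclic skeleton results.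

Now the forecast, retold briefly. The forecaster reasoned that the aldehyde group pulls electrons out of the alkene, so that electrons should flow from the diene to it. It thought the empty orbital of the alkene would weigh most on C9, and that the filled orbital of the diene would weigh most on C4. The forecaster concluded that C4-C9 should be the tighter contact and C2-C3 the stretched one. It expected the chlorine on C2 and the aldehyde group on C3 to get in each other's way and to push that end out still further. For the barrier, the forecaster argued that the chlorine on C9 would damp the alkene somewhat, and that the climb should exceed that of the unsubstituted parent pair. The forecaster judged that a strongly energy-releasing addition of two activated partners should have an early transition state, and it thought the stretched C2-C3 contact would point the same way.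

We turn to the optimised saddle point, and we take the geometry before anything else. It has a single imaginary frequency of 470i cm-1. At the chlorine-bearing end of the diene the calculation finds C2-C3 at 2.51 Å at the transition state. The forecast of 2.55 Å for C2-C3 was 0.04 Å too long, which counts as a hit. At the other end of the diene we read C4-C9 at 2.05 Å. On this second contact, the forecast of 2.08 Å for C4-C9 was 0.03 Å too long, which counts as a hit. For scale, the path ends with C2-C3 at 1.58 Å at the product end of the path and C4-C9 at 1.56 Å.

Next we ask how the electrons have moved by this point. A word on definitions: the bond orders are of Wiberg's kind, in the IAO basis and the charges are IAO charges, at B3LYP-D3(BJ)/def2-SVP. The two contacts carry a bond order of 0.23 for C2-C3 at the transition state and a bond order of 0.46 for C4-C9. Between the two molecules, partner A has given up 0.19 e of charge at the transition state. The frontier orbitals of the separate molecules belong here too: the gap from the HOMO of partner A to the LUMO of partner B at B3LYP-D3(BJ)/def2-SVP, 3.7 eV, is smaller than the gap from the HOMO of partner B to the LUMO of partner A at B3LYP-D3(BJ)/def2-SVP, 6.4 eV.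

How far along is the saddle point, then? In terms of progress, C2-C3 stands at 25% of its change in bond order at the transition state, while C4-C9 stands at 48% of its change in bond order. Over both of them, on average the two forming bonds stand at 36% of their change in bond order. As to where this places the saddle point on the path, the blind forecast that the transition state would be early holds: the transition state is early.

Only now do we need energies, and we set down the convention once: barriers are counted from the separated molecules; unless something else is named they are given in electronic energy, in the gas phase, at ωB97M-V/def2-TZVP//B3LYP-D3(BJ)/def2-SVP. We start with the decomposition at the level of the geometry, where the 14.8 kcal/mol of electronic energy to distort partner A, the 14.6 kcal/mol of electronic energy to distort partner B and the electronic interaction energy of -21.4 kcal/mol between them add up to the barrier of 8.0 kcal/mol in electronic energy above the separated molecules at B3LYP-D3(BJ)/def2-SVP in the gas phase. The two partners pay alike for their reshaping: the electronic distortion energy of partner A at B3LYP-D3(BJ)/def2-SVP in the gas phase, 14.8 kcal/mol, and that of partner B, 14.6 kcal/mol, are about the same. For the whole step the computed balance is a reaction energy of -31.0 kcal/mol in electronic energy between the separate, relaxed molecules of the two sides at ωB97M-V/def2-TZVP//B3LYP-D3(BJ)/def2-SVP in the gas phase. The climb itself comes out as a barrier of 15.2 kcal/mol in electronic energy above the separated molecules at ωB97M-V/def2-TZVP//B3LYP-D3(BJ)/def2-SVP in the gas phase. The blind forecast of 18.5 kcal/mol for the barrier in electronic energy above the separated molecules at ωB97M-V/def2-TZVP//B3LYP-D3(BJ)/def2-SVP in the gas phase was 3.3 kcal/mol too high.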